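`CC(=O)[C:3]#[N+:9][O-:1].CC(=O)[C:5](C)=[CH2:8]`

Let us start with the ring of five reacting atoms that we find at the saddle point: O1, N9, C3, C5 and C8. Three of them come from `CC(=O)[C:3]#[N+:9][O-:1]`, where an acetyl group sits on C3, N9 carries the formal positive charge and O1 the negative one. The other two come from `CC(=O)[C:5](C)=[CH2:8]`, where C5 bears a methyl group and an acetyl group and C8 is the methylene end.

We read the changes off the drawing. C3-C5 forms, and O1-C8 forms. C3-N9 drops to a double bond, and C5-C8 drops to a single bond. What we get is `CC(=O)[C:3]1=[N:9][O:1][CH2:8][C@:5]1(C)C(C)=O`, with C5 now bound to four carbon atoms.

The saddle point and the minima on both sides of it are optimised at B3LYP-D3(BJ)/def2-SVP; at each other level we only take single points on those structures. What is open, then? How high is the barrier at the level of the geometries? What does going to each of the other two levels do to it, and by how much?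

Before any energy goes on the board we fix our convention: energies are given in electronic energy at B3LYP-D3(BJ)/def2-SVP in the gas phase, unless something else is named, and a barrier is counted from the separated molecules.

We write the shifts down ahead of the barriers themselves. We begin with the level whose name differs from the geometry's own by the dispersion term alone: in electronic energy in the gas phase, the change from B3LYP-D3(BJ)/def2-SVP to B3LYP/def2-SVP//B3LYP-D3(BJ)/def2-SVP raises the barrier, counted from the separated molecules, by 8.7 kcal/mol. Then we turn to the remaining level, and here in electronic energy in the gas phase, the change from B3LYP-D3(BJ)/def2-SVP to PBE0-D3(BJ)/def2-TZVP//B3LYP-D3(BJ)/def2-SVP raises the barrier, counted from the separated molecules, by 3.6 kcal/mol.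

Now the barriers, in that order of levels. For the geometry's own level the calculation gives a barrier of 6.2 kcal/mol in electronic energy above the separated molecules at B3LYP-D3(BJ)/def2-SVP in the gas phase. Next we write a barrier of 14.9 kcal/mol in electronic energy above the separated molecules at B3LYP/def2-SVP//B3LYP-D3(BJ)/def2-SVP in the gas phase. The third entry on the board is a barrier of 9.8 kcal/mol in electronic energy above the separated molecules at PBE0-D3(BJ)/def2-TZVP//B3LYP-D3(BJ)/def2-SVP in the gas phase.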